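In the pyrone `O=c1o[cH:9][cH:4][cH:1][c:3]1Cl`, C3 carries the chlorine and is bonded to the ring carbonyl carbon, while C9 carries a hydrogen and is bonded to the ring oxygen. In the alkyne `[CH:8]#[C:7]B(OC)OC`, C7 carries the boron atom with its two methoxy groups, and C8 carries a hydrogen. The step as drawn is `O=c1o[cH:9][cH:4][cH:1][c:3]1Cl.COB(OC)[C:7]#[CH:8]>>COB(OC)[C:7]1=[CH:8][C@@:3]2(Cl)C(=O)O[C@@H:9]1[CH:4]=[CH:1]2`. The step drawn here, read from left to right, is a Diels-Alder reaction of a 2-pyrone with an alkyne. Two bonds form, C3-C8 and C9-C7, and C1-C4 rises to a double bond, while C7-C8 drops from a triple to a double bond and C1-C3 and C4-C9 drop to single bonds.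

From these structures, the forecaster reasoned that the boron group would leave C8 as the nucleophilic end of the alkyne, a mistaken premise, since boron is a π acceptor and tends to make C8 the electrophilic end. On that premise, it reasoned that pairing C8 with C3 and C7 with C9 would be a matched arrangement that should lower the barrier somewhat. Bending the alkyne should cost energy, and the lost delocalization of the pyrone ring should add to that price. The boron group should offset only part of that price. For the overall change, turning multiple bonds into single bonds should pay strongly, and the lost delocalization in a bridged lactone should give back part of that gain.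

The first question is how high the climb comes out. What follows is electronic energy at ωB97M-V/def2-TZVP on geometries from B3LYP-D3(BJ)/def2-SVP in the gas phase wherever nothing else is named, with each barrier counted from the separated molecules. The calculation finds a barrier of 19.0 kcal/mol in electronic energy above the separated molecules at ωB97M-V/def2-TZVP//B3LYP-D3(BJ)/def2-SVP in the gas phase. The blind forecast of 24.0 kcal/mol for the barrier in electronic energy above the separated molecules at ωB97M-V/def2-TZVP//B3LYP-D3(BJ)/def2-SVP in the gas phase came out 5.0 kcal/mol too high.

That figure is one of several for the same saddle point. With zero-point energy, the count stands at a barrier of 19.8 kcal/mol in electronic energy with zero-point energy above the separated molecules at ωB97M-V/def2-TZVP//B3LYP-D3(BJ)/def2-SVP in the gas phase. Enthalpy then gives a barrier of 19.3 kcal/mol in enthalpy above the separated molecules at ωB97M-V/def2-TZVP//B3LYP-D3(BJ)/def2-SVP in the gas phase. Next comes the quantity that a rate expression takes as its barrier, the difference between the saddle point and its starting state at a given temperature. The harmonic treatment yields a barrier of 33.2 kcal/mol in free energy (harmonic, 1 atm) above the separated molecules at ωB97M-V/def2-TZVP//B3LYP-D3(BJ)/def2-SVP in the gas phase. The treatment of the low modes leads to a barrier of 34.1 kcal/mol in free energy (low modes after Grimme, 1 atm) above the separated molecules at ωB97M-V/def2-TZVP//B3LYP-D3(BJ)/def2-SVP in the gas phase. A change of standard state brings a barrier of 31.3 kcal/mol in free energy (harmonic, 1 M) above the separated molecules at ωB97M-V/def2-TZVP//B3LYP-D3(BJ)/def2-SVP in the gas phase. Applied to the Grimme treatment, the same change brings a barrier of 32.2 kcal/mol in free energy (low modes after Grimme, 1 M) above the separated molecules at ωB97M-V/def2-TZVP//B3LYP-D3(BJ)/def2-SVP in the gas phase.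

The zero of the count is a choice as well, because the two molecules first meet in a complex at the reactant end of the path. The saddle point then stands at a barrier of 26.0 kcal/mol in electronic energy above the complex of the two partners at ωB97M-V/def2-TZVP//B3LYP-D3(BJ)/def2-SVP in the gas phase. The same zero yields a barrier of 28.8 kcal/mol in free energy (harmonic, 1 atm) above the complex of the two partners at ωB97M-V/def2-TZVP//B3LYP-D3(BJ)/def2-SVP in the gas phase. Counted from the complex of the two partners the barrier in electronic energy at B3LYP-D3(BJ)/def2-SVP in the gas phase is 9.9 kcal/mol higher than counted from the separated molecules. The depth of the complex is no sharp number here: in a double-zeta basis close partners borrow each other's basis functions, and that lowers both the complex and the transition state by a few kcal/mol against the separated molecules.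

The path then leads to the bridged product. The step ends with a reaction energy in electronic energy between the minima at the two ends of the path at ωB97M-V/def2-TZVP//B3LYP-D3(BJ)/def2-SVP in the gas phase that comes to -27.9 kcal/mol. The separate molecules show a reaction energy in electronic energy between the separate, relaxed molecules of the two sides at ωB97M-V/def2-TZVP//B3LYP-D3(BJ)/def2-SVP in the gas phase that comes to -34.9 kcal/mol. The blind forecast of -28.0 kcal/mol for the reaction energy in electronic energy between the separate, relaxed molecules of the two sides at ωB97M-V/def2-TZVP//B3LYP-D3(BJ)/def2-SVP in the gas phase came out 6.9 kcal/mol too high.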